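Two bonds have to be made in `O=[N+]([O-])c1ccc([N:1]=[N+:7]=[N-:9])cc1.FC(F)C[C:6]#[CH:4]>>O=[N+]([O-])c1ccc(-[n:1]2[n:7][n:9][cH:4][c:6]2CC(F)F)cc1`: N1-C6 and N9-C4. No bond has to break as drawn. N1 is the azide nitrogen on the benzene ring that carries the nitro group. N9 is the terminal nitrogen, and N7 sits between N1 and N9. C6-C4 is the triple bond of the alkyne. C6 carries the difluoroethyl chain, and C4 carries a hydrogen. So the chain-bearing carbon bonds to the ring-bearing nitrogen. The product has a five-membered ring.

The step drawn here, read from left to right, is a 1,3-dipolar cycloaddition of an azide to an alkyne.

I work from one set of structures. The saddle point and the minima on both sides were optimised at B3LYP-D3(BJ)/def2-SVP. Every other level here is a single point on those geometries. Now I fix my questions. How high is the barrier at the geometry's own level? What does each other level give for the barrier? What does each give for the reaction energy? How far does each barrier lie from the first one?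

Unless the sentence names something else, read every energy as electronic energy at B3LYP-D3(BJ)/def2-SVP in the gas phase and every barrier as measured from the separated molecules.

I begin with the geometry's own level. The calculation gives the saddle point a 13.6 kcal/mol barrier at B3LYP-D3(BJ)/def2-SVP in the gas phase, in electronic energy, above the separated molecules. The whole step comes with a reaction energy of -70.3 kcal/mol at B3LYP-D3(BJ)/def2-SVP in the gas phase, in electronic energy, between the separate, relaxed molecules of the two sides.

Next I take B3LYP-D3(BJ)/def2-TZVP, the same functional with another basis set. The saddle point now carries a 17.1 kcal/mol barrier at B3LYP-D3(BJ)/def2-TZVP//B3LYP-D3(BJ)/def2-SVP in the gas phase, in electronic energy, above the separated molecules. The same single point gives the step a reaction energy of -61.1 kcal/mol at B3LYP-D3(BJ)/def2-TZVP//B3LYP-D3(BJ)/def2-SVP in the gas phase, in electronic energy, between the separate, relaxed molecules of the two sides. Set against B3LYP-D3(BJ)/def2-SVP, B3LYP-D3(BJ)/def2-TZVP//B3LYP-D3(BJ)/def2-SVP raises the barrier, counted from the separated molecules, by 3.5 kcal/mol; both barriers are in electronic energy in the gas phase.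

I keep that basis set and switch to PBE0-D3(BJ)/def2-TZVP. Here the saddle point has a 16.4 kcal/mol barrier at PBE0-D3(BJ)/def2-TZVP//B3LYP-D3(BJ)/def2-SVP in the gas phase, in electronic energy, above the separated molecules. For the step I write down a reaction energy of -71.6 kcal/mol at PBE0-D3(BJ)/def2-TZVP//B3LYP-D3(BJ)/def2-SVP in the gas phase, in electronic energy, between the separate, relaxed molecules of the two sides. Set against B3LYP-D3(BJ)/def2-SVP, PBE0-D3(BJ)/def2-TZVP//B3LYP-D3(BJ)/def2-SVP raises the barrier, counted from the separated molecules, by 2.8 kcal/mol; both barriers are in electronic energy in the gas phase.

One level remains. I return to the basis set of the geometry and take ωB97X-D/def2-SVP. The saddle point now stands at a 17.9 kcal/mol barrier at ωB97X-D/def2-SVP//B3LYP-D3(BJ)/def2-SVP in the gas phase, in electronic energy, above the separated molecules. The step comes with a reaction energy of -77.1 kcal/mol at ωB97X-D/def2-SVP//B3LYP-D3(BJ)/def2-SVP in the gas phase, in electronic energy, between the separate, relaxed molecules of the two sides. Set against B3LYP-D3(BJ)/def2-SVP, ωB97X-D/def2-SVP//B3LYP-D3(BJ)/def2-SVP raises the barrier, counted from the separated molecules, by 4.3 kcal/mol; both barriers are in electronic energy in the gas phase.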